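`N/[CH:2]=[N:7]\[C:4](O)=[CH:3]\O`

Which bonds have to be made and broken at C2, C3, C4 and N7 in `N/[CH:2]=[N:7]\[C:4](O)=[CH:3]\O>>N[CH:2]1[N:7]=[C:4](O)[CH:3]1O`?

A carbon-carbon bond forms, a carbon-nitrogen single bond becomes a double bond, a carbon-carbon double bond becomes a single bond and a carbon-nitrogen double bond becomes a single bond: this pattern the step shares with the other members of its class, steps that start from one molecule, all from a public data set, all recomputed alike. The sorting looks at the changing bonds and at which of them share an atom, at nothing beyond in the molecule; the members hold up to 10 non-hydrogen atoms.

The reactant is an open chain with the backbone C2, N7, C4, C3 and two double bonds in it, C2-N7 and C4-C3, linked by the single bond C4-N7. C2 carries an amino group and one hydrogen. N7 carries no hydrogen. C4 carries a hydroxyl group, and C3 carries a hydroxyl group and one hydrogen. Both ends of the backbone, C2 and C3, are double-bonded carbons, and they share no bond in the reactant. C3-C2 forms, and this new bond joins the ends of the backbone, so a ring closes. C2-N7 drops to a single bond, C4-C3 drops to a single bond, and C4-N7 rises to a double bond. Both molecules are neutral. At the saddle point the reacting atoms form a ring of four atoms. The product `N[CH:2]1[N:7]=[C:4](O)[CH:3]1O` is a four-membered ring holding one double bond, where C2 now bears the amino group, one hydrogen and two ring bonds, C3 a hydroxyl group, one hydrogen and two ring bonds, and C4 its hydroxyl group beside the double bond to N7.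

The geometries come from B3LYP-D3(BJ)/def2-SVP; the barriers, electronic energies in the gas phase, count from the minimum at the reactant end of the path. This step's barrier reads 45.5 kcal/mol at M06-2X/def2-TZVP and 43.4 kcal/mol at ωB97M-V/def2-TZVP, a move by -2.1 kcal/mol. That move has a median of -2.1 kcal/mol in its class (289 steps computed alike) and runs from -2.8 kcal/mol to -1.5 kcal/mol in eight of ten: this step lies inside that span. Add the class's median to a barrier at M06-2X/def2-TZVP: in eight of ten or more of these steps the sum lay within 0.7 kcal/mol of the barrier at ωB97M-V/def2-TZVP; on a next step of the class allow for as much. Left as it stands, this step's 45.5 kcal/mol at M06-2X/def2-TZVP lies 2.1 kcal/mol from its barrier at ωB97M-V/def2-TZVP; once the median is added the distance is 0.0 kcal/mol (the sum: 43.4 kcal/mol): within the allowance. The 289 steps counted include this step.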